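The drawing `FC(F)(F)[C:8]([CH:2]=[CH2:6])=[CH2:4].O=C[C:9](Cl)=[CH2:3]>>O=C[C@:9]1(Cl)[CH2:6][CH:2]=[C:8](C(F)(F)F)[CH2:4][CH2:3]1` places one substituent on the four-carbon chain of the first molecule, an open-chain diene: a trifluoromethyl group on the inner carbon C8, directly next to the methylene end C4. The other inner carbon, C2, bears hydrogen, and next to it lies the second methylene end, C6. The second molecule is an alkene with both of its substituents on one carbon: C9 bears a chlorine atom and a formyl group, and its partner C3 is an unsubstituted methylene. Two bonds form: C6-C9 links the diene end beside C2 to the carbon with chlorine and formyl, and C4-C3 links the diene end beside C8 to the methylene of the alkene. C6-C2, C8-C4 and C9-C3 each drop to a single bond, and C2-C8 rises to a double bond. New in the product is a ring of six carbon atoms; C9 now bears chlorine and formyl beside its two ring bonds, and C6, C4 and C3 are ring methylenes.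

This reaction's class has a card (a summary in numbers, counted over reactions of one class), which rests on 42 reactions of our own computing; each is, as drawn, a Diels-Alder reaction; they all pair a 2-substituted open-chain diene with a 1,1-disubstituted alkene; of each the card counts the path that puts the dienophile's carbonyl, cyano or nitro group endo (under the diene, towards its two inner carbons) and places the carbon that bears it 1,4 to the diene's substituted carbon on the new ring. Electronic energies throughout, at ωB97M-V/def2-TZVP//B3LYP-D3(BJ)/def2-SVP in the gas phase; barriers are measured from the separated molecules. The card's median barrier is 16.1 kcal/mol, and eight of ten of its barriers lie between 12.9 kcal/mol and 18.7 kcal/mol. For a member left out, the estimate by the others' median lies 1.8 kcal/mol from its calculated barrier on the mean; it comes within two kcal/mol for 60% of the members. Made without this reaction, the estimate is 16.2 kcal/mol. 15.2 kcal/mol is the barrier from this reaction's own calculation. The range of eight in ten of the card's barriers has this one inside it. The estimate is 1.0 kcal/mol too high; this miss is smaller than the card's mean error, 1.8 kcal/mol. At the saddle point, C6-C9 measures 2.52 Å to 2.87 Å in eight of ten of the card's reactions, 2.70 Å by the card's estimate and 2.69 Å in the calculation; C4-C3 measures 1.97 Å to 2.08 Å in eight of ten of the card's reactions, 2.02 Å by the card's estimate and 2.03 Å in the calculation. Of the two forming bonds, estimate and calculation have the same one as the longer: C6-C9.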